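In `Cl[C:3](=[CH2:8])[CH:1]=[O:4].CC(C)O[CH:2]=[C:6](C)C>>CC(C)O[C@@H:2]1[O:4][CH:1]=[C:3](Cl)[CH2:8][C:6]1(C)C`, a chlorine sits on C3, between the methylene end C8 and the carbonyl carbon C1 with its oxygen O4. On the other partner an isopropoxy group sits on C2, and two methyl groups sit on C6. As drawn, from left to right, this step is a hetero-Diels-Alder reaction of a heterodiene with an alkene. Two bonds form, C8-C6 and O4-C2. C3-C1 rises to a double bond, while C8-C3, C1-O4 and C6-C2 each drop to a single bond. The drawn product has a six-membered ring that contains one oxygen, and C2 in that ring carries the isopropoxy group beside O4.

From the structures one would expect the chlorine and the carbonyl group to lower the acceptor orbital of the heterodiene, and the isopropoxy group should raise the donor orbital of the alkene. The forecaster reasoned that the two methyl groups on C6 would hinder the approach to C8, and it thought the chlorine on C3 would add to that cost. Both groups were expected to raise the barrier above that of a plain enol ether with acrolein. The forecaster reasoned that turning two pi bonds into two sigma bonds in a new ring would release energy, and it thought the new quaternary centre and the lost conjugation of the enol ether would trim that gain.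

The setting, unless another is named: electronic energy, ωB97M-V/def2-TZVP//B3LYP-D3(BJ)/def2-SVP, the gas phase, with a barrier measured from the separated molecules. For the climb to the saddle point, the calculation gives a 13.3 kcal/mol barrier above the separated molecules, in electronic energy at ωB97M-V/def2-TZVP//B3LYP-D3(BJ)/def2-SVP in the gas phase. On the height of this barrier, the blind forecast of 22.0 kcal/mol for the barrier in electronic energy above the separated molecules at ωB97M-V/def2-TZVP//B3LYP-D3(BJ)/def2-SVP in the gas phase was 8.7 kcal/mol too high.

The complex of the two partners offers another starting point, and from it the same saddle point stands at a 19.3 kcal/mol barrier above the complex of the two partners, in electronic energy at ωB97M-V/def2-TZVP//B3LYP-D3(BJ)/def2-SVP in the gas phase. Counted from the complex of the two partners the barrier in electronic energy at B3LYP-D3(BJ)/def2-SVP in the gas phase is 8.9 kcal/mol higher than counted from the separated molecules. The depth of the complex is no sharp number here: in a double-zeta basis close partners borrow each other's basis functions, and that lowers both the complex and the transition state by a few kcal/mol against the separated molecules.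

The next question concerns the method, with the structures held fixed. One set of structures, the saddle point and the minima on both sides as optimised at B3LYP-D3(BJ)/def2-SVP, gives a barrier in electronic energy above the separated molecules in the gas phase of 6.4 kcal/mol at B3LYP-D3(BJ)/def2-SVP, 6.5 kcal/mol at B3LYP-D3(BJ)/6-31G(d), 9.3 kcal/mol at ωB97X-D/def2-SVP, 13.4 kcal/mol at ωB97X-D/def2-TZVP and 13.3 kcal/mol at ωB97M-V/def2-TZVP. Three comparisons start from the level of the geometries. For the first, from B3LYP-D3(BJ)/def2-SVP to B3LYP-D3(BJ)/6-31G(d)//B3LYP-D3(BJ)/def2-SVP the barrier, counted from the separated molecules, moves by 0.1 kcal/mol: the two values count as about the same; both barriers are in electronic energy in the gas phase. For the second, from B3LYP-D3(BJ)/def2-SVP to ωB97X-D/def2-SVP//B3LYP-D3(BJ)/def2-SVP the barrier, counted from the separated molecules, rises by 2.9 kcal/mol; both barriers are in electronic energy in the gas phase. For the third, from B3LYP-D3(BJ)/def2-SVP to ωB97X-D/def2-TZVP//B3LYP-D3(BJ)/def2-SVP the barrier, counted from the separated molecules, rises by 7.0 kcal/mol; both barriers are in electronic energy in the gas phase.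

The step leads on to the ring product. The path ends with a reaction energy that comes to -30.3 kcal/mol between the minima at the two ends of the path, in electronic energy at ωB97M-V/def2-TZVP//B3LYP-D3(BJ)/def2-SVP in the gas phase. The same two ends yield a reaction energy that comes to -26.2 kcal/mol between the minima at the two ends of the path, in electronic energy at B3LYP-D3(BJ)/def2-SVP in the gas phase. The two sides show a reaction energy that comes to -37.9 kcal/mol between the separate, relaxed molecules of the two sides, in electronic energy at ωB97M-V/def2-TZVP//B3LYP-D3(BJ)/def2-SVP in the gas phase. The blind forecast of -27.0 kcal/mol for the reaction energy in electronic energy between the separate, relaxed molecules of the two sides at ωB97M-V/def2-TZVP//B3LYP-D3(BJ)/def2-SVP in the gas phase was 10.9 kcal/mol too high.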